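In `C[N:2]([C:6](c1cccc(Cl)c1)=[O:1])[SiH:3](C)C>>C/[N:2]=[C:6](\c1cccc(Cl)c1)[O:1][SiH:3](C)C`, a methyl group sits on N2, a chlorophenyl ring on C6, and two methyl groups and a hydrogen on Si3. The step drawn here, read from left to right, is a 1,3-shift of a silyl group from nitrogen to oxygen.

What is the molecule on the left? It is an amide with silicon on its nitrogen: N2 has three neighbours, namely Si3, C6 and the methyl carbon, and O1 is a carbonyl oxygen with C6 as its one neighbour.

What is the molecule on the right? It is a silyl imidate: O1 has two neighbours, C6 and Si3, and N2 has two, C6 and the methyl carbon.

Which bonds differ between the two sides? Si3-O1 is new on the product side. Si3-N2 is gone. C6-O1 drops to a single bond. N2-C6 rises to a double bond.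

What lies one atom further out from C6? The ring joins C6 through one of its six carbons, and the chlorine stands meta to that carbon. Both sides hold the same atoms, so the two molecules are isomers, each uncharged as drawn.

The energies are electronic, in the gas phase; reaction energies are differences between the reactant and the product, each at its lowest located minimum; the geometries come from B3LYP-D3(BJ)/def2-SVP and stay the same at both levels. For this step the calculation gives a reaction energy of 1.1 kcal/mol at M06-2X/def2-TZVP and of 1.9 kcal/mol at ωB97M-V/def2-TZVP; the shift is +0.8 kcal/mol. For this class (198 counted steps), the shift has its median at +0.9 kcal/mol; +0.5 kcal/mol to +1.4 kcal/mol holds eight of ten; this step, one of those counted, lies inside that span. As to a further step of the class, the estimate of the reaction energy at ωB97M-V/def2-TZVP is the value at M06-2X/def2-TZVP plus 0.9 kcal/mol, give or take 0.5 kcal/mol, that span's farthest reach from its median; the margin tells how well the one level can stand in for the other in this class, not how accurate either is. For this step the rule yields 1.1 kcal/mol plus 0.9 kcal/mol, that is 2.0 kcal/mol, where ωB97M-V/def2-TZVP gives 1.9 kcal/mol, a gap of 0.1 kcal/mol, inside the margin.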